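The bonds to be made and broken are read from `C/[N:8]=[C:7](\C)[O:1][c:6]1ccc(Br)cc1>>C[N:8]([C:7](C)=[O:1])[c:6]1ccc(Br)cc1`: C6-N8 forms and C6-O1 breaks, as the ring carbon C6 passes from O1 to N8. The reactant is built around C7, a carbon with three neighbours: a methyl group, O1 by a single bond and N8 by a double bond. N8 bears a methyl group of its own beside C7. O1 links C7 to C6, a carbon of a six-membered benzene ring. The two ring positions next to C6 carry hydrogen, and a bromine atom stands on the ring carbon opposite C6. O1 and N8 share C7 as a neighbour, so the atom that C6 leaves and the atom that it reaches are separated by one carbon. As the ring changes places, O1-C7 rises to a double bond and C7-N8 drops to a single bond. In the product, an amide, O1 is bonded to C7 alone, and N8 carries three carbon substituents: C6, C7 and its methyl group.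

This reaction's class has a card (the numbers of one class's reactions, counted together), which rests on 54 reactions of our own computing; each is, as drawn, a Chapman rearrangement; all of them start from an imidate with an aromatic ring on its oxygen and a carbon group on its nitrogen. Energies are electronic energies at ωB97M-V/def2-TZVP//B3LYP-D3(BJ)/def2-SVP in the gas phase; a barrier counts from the minimum at the reactant end of the path. The card's median barrier is 44.4 kcal/mol, and eight of ten of its barriers lie between 39.5 kcal/mol and 46.8 kcal/mol. The card checks itself: one member is left out and estimated by the median of the rest, and so each in turn; the mean miss is 2.8 kcal/mol, and for 39% of the members the estimate comes within two kcal/mol. This reaction's own estimate, made without it, is 44.4 kcal/mol. Computed for this reaction itself, the barrier is 40.3 kcal/mol. This barrier lies inside the span in which eight of ten of the card's barriers lie. The estimate missed by 4.1 kcal/mol, too high; that is larger than the card's mean error of 2.8 kcal/mol. At the saddle point, for C6-N8 eight of ten of the card's reactions have 1.80 Å to 1.93 Å, the card estimates 1.89 Å, and the calculation gives 1.81 Å; for C6-O1 eight of ten of the card's reactions have 1.68 Å to 1.82 Å, the card estimates 1.78 Å, and the calculation gives 1.69 Å.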